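`COC(=O)[N-:3]/[N+:7](C)=[N:2]/C.C[CH:4]=[CH2:1]>>COC(=O)[N:3]1[N:7](C)[N:2](C)[C@@H:4](C)[CH2:1]1`

`C/[N:2]=[N+:7](\C)[N-:3]C(=O)C(F)(F)F.C[CH:4]=[CH2:1]>>C[N:2]1[N:7](C)[N:3](C(=O)C(F)(F)F)[CH2:1][C@@H:4]1C`

One class holds both reactions shown: taken from left to right as drawn, either one is a 1,3-dipolar cycloaddition of an azimine to an alkene.

One group separates the two structures: N3 bears a methoxycarbonyl group in the methoxycarbonyl member and a trifluoroacetyl group in the trifluoroacetyl member. In each member the left-hand side holds two separate molecules. One is an open-chain azimine, a row of three nitrogen atoms N2, N7 and N3, drawn with a double bond N2-N7, a formal positive charge on N7 and a formal negative charge on N3; N2 and N7 each carry a methyl group. The other is propene, whose double bond joins C4, the carbon with the methyl group, to the terminal methylene carbon C1. The right-hand side holds one molecule, a five-membered ring of N3, N7, N2, C4 and C1, drawn with no formal charges. It has two bonds that the left-hand side lacks: N2-C4 and N3-C1 form. No bond is gone as drawn; N2-N7 drops to a single bond, and so does C4-C1. On both sides the changed group is bonded through its carbonyl carbon directly to N3, so it stands on an atom of the new bond N3-C1, and next to N7.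

A reaction energy is, for both members, the difference between the separate, relaxed molecules of the two sides, left-hand side subtracted from right-hand side; the four numbers rest on the structures optimised at B3LYP-D3(BJ)/def2-SVP; two reaction energies within 1.0 kcal/mol of each other are too close to call; otherwise the more negative one is named as the lower; neither the kind of energy nor the medium changes: each number is an electronic reaction energy in the gas phase.

The methoxycarbonyl member has a reaction energy of -39.5 kcal/mol at B3LYP/def2-SVP, the trifluoroacetyl member one of -36.4 kcal/mol; the difference comes to 3.1 kcal/mol, and the lower value belongs to the methoxycarbonyl member.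

The methoxycarbonyl member's reaction energy at B3LYP-D3(BJ)/def2-SVP amounts to -47.3 kcal/mol, the trifluoroacetyl member's to -44.8 kcal/mol; the difference comes to 2.5 kcal/mol, and the lower value belongs to the methoxycarbonyl member.

The difference, the trifluoroacetyl member's reaction energy less the methoxycarbonyl member's, is itself a reaction energy: that of a formal exchange, the trifluoroacetyl member's reaction run forwards and the methoxycarbonyl member's run backwards.

On going from B3LYP/def2-SVP to B3LYP-D3(BJ)/def2-SVP the reaction energy of the methoxycarbonyl member shifts by -7.8 kcal/mol, the one of the trifluoroacetyl member by -8.4 kcal/mol; the difference was +3.1 kcal/mol and becomes +2.5 kcal/mol: a change of 0.6 kcal/mol.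

In this class, where 300 pairs of 222 reactions are counted, 0.5 kcal/mol is the median size of a difference's change, 9.4 kcal/mol that of a reaction energy's shift; in eight pairs out of ten the change is 1.1 kcal/mol or less; a lower member is named at B3LYP/def2-SVP in 228 pairs; at B3LYP-D3(BJ)/def2-SVP that member stays lower in 213, gives way in none, and the call is too close in 15; this pair was itself counted for the class.

On a further pair from this class, carry the difference at B3LYP/def2-SVP over unchanged; eight times out of ten the difference at B3LYP-D3(BJ)/def2-SVP lies within 1.1 kcal/mol of that; the ranking is kept in 213 of 228 ranked pairs; single reaction energies are shifted at least twice as much, 9.4 kcal/mol against 0.5 kcal/mol in the median; what is measured is the change of level, not the error of either level.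

Carried over unchanged, this pair's difference would be off by 0.6 kcal/mol, within the 1.1 kcal/mol allowed; the ranking is the same both times: the methoxycarbonyl member lies lower at B3LYP/def2-SVP and at B3LYP-D3(BJ)/def2-SVP.

How often such an estimate holds was counted on some computed cases of the class; for further cases it may hold less often.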